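`C=C(O[CH:1]=[O:3])[C:9](=C)[NH2:5]`

A ring of four atoms at the saddle point, C1, O3, C9 and N5, holds every bond that changes in `C=C(O[CH:1]=[O:3])[C:9](=C)[NH2:5]>>C=C1O[CH:1]([NH2:5])[O:3][C:9]1=C`. The bonds that change in this step: a carbon-nitrogen bond forms, a carbon-oxygen bond forms, a carbon-nitrogen bond breaks and a carbon-oxygen double bond becomes a single bond; the members of its class, steps that start from one molecule, drawn from two public data sets and recomputed here, share this pattern. In the steps of one class the same bonds change and the same ones share an atom; the members have at most 9 non-hydrogen atoms.

The reactant is a butadiene with methylene groups at both ends and its two substituents on the inner carbons. One inner carbon, C9, bears the amino group through N5 and is double-bonded to a methylene end. The second inner carbon bears the ester oxygen of a formate group, and this oxygen is joined to C1. C1 carries one hydrogen and a double bond to the carbonyl oxygen O3. Along the chain, two atoms lie between C9 and C1: the second inner carbon and the ester oxygen. In the step, C9-N5 breaks and C1-N5 forms, which places the amino group on the former carbonyl carbon. C9-O3 forms, and C1-O3 drops to a single bond. New in the product is a five-membered ring of C1, O3, C9, the second inner carbon and the ester oxygen. C1 now bears hydrogen, N5 and two ring oxygens, and C9 bears O3 where N5 stood.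

Both barriers count from the minimum at the reactant end of the path, at B3LYP-D3(BJ)/def2-SVP in the gas phase, with geometries and harmonic frequencies of that level; in this class one molecule passes through the saddle point. To the electronic barrier is added the change in zero-point energy, the energy that a molecule's vibrations keep even at absolute zero. The electronic barrier of this step, 71.7 kcal/mol, becomes 71.2 kcal/mol with zero-point energy: the correction amounts to -0.5 kcal/mol. The class is counted over 104 steps: their median correction is -1.8 kcal/mol, and four in five of them fall between -3.2 kcal/mol and -0.8 kcal/mol; the step told here lies over that range. A margin of 1.4 kcal/mol around the electronic barrier less 1.8 kcal/mol took in at least four in five of these steps: keep it for a further step. Here: 71.7 kcal/mol less 1.8 kcal/mol leaves 69.9 kcal/mol, against 71.2 kcal/mol computed: 1.3 kcal/mol apart, inside the margin; the margin is the longer of that range's two sides from the median, so a step beyond the end nearer the median can still lie inside it.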